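`C[C:8]1=[C:1](Br)[C@@H:6]2[O:9][C:2](=O)[C@@:11]1(C(F)(F)F)[CH:10]=[CH:5]2>>O=[C:2]=[O:9].C[c:8]1[c:11](C(F)(F)F)[cH:10][cH:5][cH:6][c:1]1Br`

`C[C:8]1=[C:1](Br)[C@@H:6]2[O:9][C:2](=O)[C@@:11]1(Cl)[CH:10]=[CH:5]2>>O=[C:2]=[O:9].C[c:8]1[c:11](Cl)[cH:10][cH:5][cH:6][c:1]1Br`

The two reactions drawn here belong to one class: read from left to right, each is a retro-Diels-Alder loss of carbon dioxide from the bicyclic adduct of a 2-pyrone and an alkyne.

The trifluoromethyl member and the chloro member share one bicyclic skeleton and the same bond changes. The bridgehead carbons C6 and C11 are joined by three bridges of two atoms each: C1 and C8, linked by a double bond; C5 and C10, linked by a double bond; and O9 and C2, where C2 is a carbonyl carbon. C6 carries a hydrogen atom and is bonded to O9, while C11 is bonded to C2. C1 bears a bromine atom and C8 a methyl group. Two bonds break, C11-C2 and C6-O9, and no bond forms between atoms that were apart. O9-C2 rises to a double bond, and this bridge, with the carbonyl oxygen on C2, leaves as carbon dioxide. The carbons C1, C8, C11, C10, C5 and C6 stay bonded in one ring, which is a benzene ring in the second product. The one group that is changed stands on C11: a trifluoromethyl group in the trifluoromethyl member, a chlorine atom in the chloro member. C11 is a bridgehead and one end of the breaking bond C11-C2, which places the changed group directly on a reacting atom. In the benzene product that group remains on C11, next to C8 with its methyl group, and the bromine atom on C1 stands on the other side of C8.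

The two barriers have the same kind of zero: the reactant at its lowest located minimum; the kind of energy and the level stay the same throughout: electronic energy, at B3LYP-D3(BJ)/def2-SVP; a gap is called only where it is larger than 1.0 kcal/mol; the energies in both media rest on the geometries optimised in the gas phase. The trifluoromethyl member comes to a barrier of 15.9 kcal/mol in the gas phase, the chloro member to one of 14.6 kcal/mol, a gap of 1.3 kcal/mol with the chloro member as the lower. In a conductor-like polarizable continuum model of toluene, the trifluoromethyl member has a barrier of 15.4 kcal/mol and the chloro member one of 14.3 kcal/mol: the chloro member has the lower barrier, by 1.1 kcal/mol. From the gas phase to the conductor-like model of toluene the trifluoromethyl member's barrier moves by -0.5 kcal/mol and the chloro member's by -0.3 kcal/mol; with its sign, as the chloro member's barrier less the trifluoromethyl member's, the gap reads -1.3 kcal/mol and then -1.1 kcal/mol: a move of 0.2 kcal/mol. Across 329 counted pairs of 247 reactions in this class, a gap moves by 0.2 kcal/mol in the median where a barrier moves by 0.5 kcal/mol (sizes alone), and by 0.4 kcal/mol or less in eight pairs of ten; the order that is called in the gas phase, in 129 pairs, stands in the conductor-like model of toluene in 115, is turned round in none and is too close to call in 14; this pair is one of those counted. Should a further pair of this class come up, the gap in the conductor-like model of toluene is usually found within 0.4 kcal/mol of the gap in the gas phase; the barriers themselves move at least twice as far: 0.5 kcal/mol in the median against 0.2 kcal/mol; what is counted is what the change of medium does to a pair's gap, not the error of the continuum model. With 0.2 kcal/mol, the move of this pair's gap lies within the allowance of 0.4 kcal/mol; and the order stands: the lower barrier is the chloro member's in the gas phase and in the conductor-like model of toluene.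

How often such an estimate holds was counted on some computed cases of the class; for further cases it may hold less often.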